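Read from the drawing, `COC(=O)[N-:5][N+:7](C)=[CH2:6].CN(C)C(=O)[C:9]#[CH:3]>>COC(=O)[N:5]1[N:7](C)[CH2:6][C:9](C(=O)N(C)C)=[CH:3]1`, the groups at the reacting atoms are a methoxycarbonyl group on N5, a methyl group on N7 and a dimethylamide group on C9, while C6 and C3 carry only hydrogen. The step drawn here, read from left to right, is a 1,3-dipolar cycloaddition of an azomethine imine to an alkyne.

One molecule is a three-atom chain of N5, N7 and C6. N5 bears the formal negative charge and N7 the formal positive charge, and N7 is doubly bonded to C6, a methylene end with two hydrogens. The other molecule is a terminal alkyne: C9 and C3 share the triple bond, C3 carries the single alkyne hydrogen, and the carbonyl carbon of the amide is attached directly to C9. Each end of the chain attaches to one alkyne carbon. The methylene carbon C6 bonds to the amide-bearing carbon C9 in the new bond C6-C9, and N5 bonds to C3 in the new bond N5-C3. Two bonds form. C6-N7 drops to a single bond, and C9-C3, triple in the alkyne, is a double bond in the product. The product is neutral as drawn, and N7 in it has three single bonds. Its five ring atoms are, in order, N5, N7, C6, C9 and C3. This orientation places C3, with its hydrogen, next to the nitrogen that bears the methoxycarbonyl group.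

Every barrier is taken from the separated molecules; the structures are the gas-phase ones throughout, and a solvent model is laid on them in single-point calculations; the level is B3LYP-D3(BJ)/def2-SVP throughout, and the kind of energy is electronic. This step's barrier is 4.7 kcal/mol in a conductor-like polarizable continuum model of acetonitrile and 3.6 kcal/mol in the SMD (solvation model based on density) continuum model of acetonitrile; that makes a shift of -1.1 kcal/mol. Across the 207 steps counted in this class, this change of model moves the barrier by -0.7 kcal/mol in the median; -1.3 kcal/mol to -0.3 kcal/mol covers eight of ten steps; this step belongs to those counted and lies within that span. When a further step of the class is taken up, the barrier in the SMD model of acetonitrile is estimated as the one in the conductor-like model of acetonitrile less 0.7 kcal/mol; the margin on that is 0.6 kcal/mol, the farthest that the span runs from its median; the margin tells how well the one model's barrier can stand in for the other's, nothing on either model's accuracy; with 0.6 kcal/mol of margin on 0.7 kcal/mol, eight cases of ten share the sign of the shift, while its size runs from -1.3 kcal/mol to -0.3 kcal/mol. Carried out on this step, the rule gives 4.7 kcal/mol less 0.7 kcal/mol, that is 4.0 kcal/mol; the barrier computed in the SMD model of acetonitrile is 3.6 kcal/mol, so that 0.4 kcal/mol lies between the two, inside the margin; had nothing been taken off, 1.1 kcal/mol would lie between the two.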